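`COC(=O)c1ccc([C:8]#[CH:2])cc1.C[BH:6]C`

Notes to self, reading the drawing. C8 is bonded to a benzene ring, C2 carries one hydrogen of its own at the end of the chain, and B6 carries two methyl groups and H6. The step as drawn: `COC(=O)c1ccc([C:8]#[CH:2])cc1.C[BH:6]C>>COC(=O)c1ccc(/[CH:8]=[CH:2]/[B:6](C)C)cc1`. As drawn, from left to right, this step is a hydroboration of an alkyne by a free monomeric borane, boron and hydrogen adding to one side over four centres.

Two molecules stand on the left. The one with the ring is a methyl benzoate with an ethynyl group para to the ester. C2 and C8 are the two carbons of that ethynyl group, joined by a triple bond. The ester carbon on the ring holds a doubly bonded oxygen and a methoxy group. The second molecule is dimethylborane, a boron centre with three bonds.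

One molecule stands on the right, holding all the atoms of both partners. C2-C8 is drawn as a double bond there. C8 bears the ring and the former H6; C2 bears B6 and its own hydrogen. B6 has three neighbours on this side: two methyl carbons and C2. As drawn, the ring and B6 stand trans across the double bond, with H6 and B6 cis.

C2-B6 forms, which puts boron on the terminal carbon. C8-H6 forms on the carbon that bears the ring. B6-H6 breaks. H6 passes from B6 to C8.

A reaction energy is the difference between the separate, relaxed molecules of the two sides; the geometries come from B3LYP-D3(BJ)/def2-SVP and stay the same at both levels; all energies are electronic energies in the gas phase. For this step the calculation gives a reaction energy of -50.7 kcal/mol at B3LYP/def2-SVP and of -55.6 kcal/mol at B3LYP-D3(BJ)/def2-SVP, a shift of -4.9 kcal/mol. Over 155 counted steps of this class, the median shift is -5.3 kcal/mol, with eight of ten between -7.7 kcal/mol and -4.1 kcal/mol; this step is among those counted and lies inside that span. With a further step of this class in hand, take 5.3 kcal/mol off its reaction energy at B3LYP/def2-SVP to estimate the one at B3LYP-D3(BJ)/def2-SVP, usually to within 2.4 kcal/mol, as far as that span reaches from the median; the margin is on the shift between the two levels alone, not on how accurate either level is. On this step: -50.7 kcal/mol less 5.3 kcal/mol gives -56.0 kcal/mol, against -55.6 kcal/mol at B3LYP-D3(BJ)/def2-SVP; the difference, 0.4 kcal/mol, is inside the margin; if the 5.3 kcal/mol is left out, the gap comes to 4.9 kcal/mol.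

How often such an estimate holds was counted on some computed cases of the class; for further cases it may hold less often.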